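`CO[c:7]1o[cH:1][cH:9][cH:6]1.C[C:8](C=O)=[CH2:5]`

Which bonds change when this methoxy-substituted furan meets this unsaturated aldehyde, and how high is the barrier?

The bonds change in a ring of six reacting atoms at the saddle point, C7, C6, C9, C1, C8 and C5, and the reaction as drawn carries their labels: `CO[c:7]1o[cH:1][cH:9][cH:6]1.C[C:8](C=O)=[CH2:5]>>CO[C@:7]12O[C@H:1]([CH:9]=[CH:6]1)[C@@:8](C)(C=O)[CH2:5]2`. The step drawn here, read from left to right, is a Diels-Alder reaction. The diene is the furan `CO[c:7]1[cH:6][cH:9][cH:1]o1`, a five-membered ring whose oxygen is bonded to C7 and C1. C7 bears the methoxy group, while C1, C9 and C6 each bear a hydrogen. The dienophile is the aldehyde `[CH2:5]=[C:8](C)C=O`, with a double bond between C5 and C8. C5 is a methylene end, and C8 bears a methyl group and the formyl group. The transition state is exo, with the carbonyl group s-cis. Two bonds form: C7-C5 and C1-C8. C5-C8 drops to a single bond, as do C7-C6 and C9-C1, and C6-C9 rises to a double bond. The product is a bridged bicycle in which the furan oxygen spans C7 and C1. C7 now bears the methoxy group, that oxygen, C6 and C5, and C8 bears its methyl and formyl groups between C1 and C5.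

One level throughout, B3LYP-D3(BJ)/def2-SVP, geometries and harmonic frequencies included; 298.15 K, ideal gases at 1 atm each; in this class two molecules meet at the saddle point; each barrier is taken from the separated molecules. To reach a free energy of activation the electronic barrier is corrected for zero-point energy, for thermal enthalpy and, through minus the temperature times its change, for entropy. This step's barrier goes from 15.6 kcal/mol in electronic energy to 30.4 kcal/mol in free energy: by +14.8 kcal/mol. By itself the entropy term is +14.4 kcal/mol: two molecules that moved freely are one unit at the saddle point, and that motion is now vibration. Over 3,917 counted steps of the class: a median correction of +15.0 kcal/mol, +14.2 kcal/mol to +15.8 kcal/mol for four in five; this step's correction lies inside that range. With only the electronic barrier of a further step in hand: add 15.0 kcal/mol, keep 0.8 kcal/mol as margin; at least four of five counted steps lay inside. Tried on this step: 15.6 kcal/mol and 15.0 kcal/mol add up to 30.6 kcal/mol; the calculation gives 30.4 kcal/mol: 0.2 kcal/mol off, inside the margin.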